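`[CH3:8][OH:3].COC[C:7](C)=[O:9]`

For H8-C7 and H3-O9 to be made and H8-C8 and O3-H3 to be broken in `[CH3:8][OH:3].COC[C:7](C)=[O:9]>>[CH2:8]=[O:3].COC[C@H:7](C)[OH:9]`, what barrier does the calculation give, and where does that barrier stand among the steps of its class? The step drawn here, read from left to right, is an uncatalysed transfer of two hydrogens from an alcohol to a carbonyl group. The alcohol is methanol, `[CH3:8][OH:3]`: C8 is its only carbon and carries H8 and two unnamed hydrogens, and O3 carries H3. The carbonyl compound is the ketone `COC[C:7](C)=[O:9]`: C7 is double-bonded to O9 and bears a methyl group and a methoxymethyl group. The oxygen of the methoxy group stands two bonds away from C7 along the chain, and none of its bonds changes. H8 passes from carbon to carbon, from C8 to C7, and H3 passes from oxygen to oxygen, from O3 to O9. Both reactants and both products are neutral, and no atom carries a formal charge as drawn. C8-O3 rises to a double bond, and C7-O9 drops to a single bond. The two unnamed hydrogens on C8 stay where they are. Out of methanol comes formaldehyde, `[CH2:8]=[O:3]`, in which C8 bears those two hydrogens and O3 bears none. Out of the ketone comes the secondary alcohol `COC[C@H:7](C)[OH:9]`: C7 now bears the former H8 and the hydroxyl oxygen O9 with the former H3, beside its methyl and methoxymethyl groups, four different groups in all, and the structure is drawn with one configuration at C7. Geometries from B3LYP-D3(BJ)/def2-SVP; on them electronic energies in the gas phase, barriers from the separated molecules. The barrier of this step: 26.4 kcal/mol at B3LYP/def2-SVP; 22.2 kcal/mol at B3LYP-D3(BJ)/def2-SVP; the move, -4.2 kcal/mol. Among the 92 steps of its class computed alike the median move is -5.1 kcal/mol; between -6.5 kcal/mol and -4.1 kcal/mol lie eight of ten: this step lies inside that span. A next step of this class computed alike: its barrier at B3LYP/def2-SVP plus the class's median, give or take 1.4 kcal/mol, is what to expect at B3LYP-D3(BJ)/def2-SVP: it held in eight of ten or more of these steps. For this step the sum is 21.3 kcal/mol and the barrier at B3LYP-D3(BJ)/def2-SVP 22.2 kcal/mol: 0.9 kcal/mol apart, within the allowance; taken as it is, the barrier at B3LYP/def2-SVP misses that at B3LYP-D3(BJ)/def2-SVP by 4.2 kcal/mol; this step is one of the 92 steps counted. On the same geometries the more reliable ωB97M-V/def2-TZVP gives this step a barrier of 31.4 kcal/mol.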